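How high is the barrier for `c1c(c(ccc1C(=O)N1CCC(O)(CC1)C[N:1](CCC[CH2:7][Br:3])Cc1ccc(C)cn1)F)Cl>>n1cc(C)ccc1C[N+:1]1([CH2:7]CCC1)CC1(O)CCN(CC1)C(c1ccc(F)c(c1)Cl)=O.[Br-:3]`, and how close did a blind forecast come?

Let us begin with what the forecaster could see, and what it could not. It had the structures and the list of bonds that change, and it had none of the calculated numbers.

The change drawn is a displacement of bromide by an amine of the same chain, which closes a ring.

Read the drawn reactant with me. N1 carries three carbon substituents, and one of them is a chain of four carbons ending in C7, which bears Br3. The new bond N1-C7 forms and C7-Br3 breaks. The product carries a five-membered ring that contains a positively charged nitrogen, beside a bromide anion.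

The forecaster reasoned that a neutral molecule would become a cation and an anion here, and that little in the gas phase would ease the developing charges. It expected the attraction within the incipient ion pair to offset part of that cost. The forecaster thought the tether should help because it would hold the nitrogen close to C7. It judged bromide a good leaving group and the tertiary amine a reasonably strong nucleophile. It also thought the hydroxyl group might swing round to the departing bromide and ease the barrier. The forecaster guessed one figure for the barrier from these points. For the geometry it reasoned that charge separation in the gas phase should require substantial bond breaking at the saddle point, and it expected the forming bond to be well developed there. It guessed a length for N1-C7 and one for C7-Br3.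

Now to the calculation. OrbMol v2 (a neural network potential) provided both energies and geometries. The measure is gas-phase free energy (1 atm, 298 K, Grimme's treatment of low modes), from the reactant-side minimum.

For this ring closure the calculation arrives at a barrier of 25.0 kcal/mol. The blind guess of 23.0 kcal/mol for the barrier came out 2.0 kcal/mol too low. Beside the barrier stands a 0.4 kcal/mol reaction energy, between the path's two minima, the products staying together as an ion pair. One starting conformer lies behind the barrier.

Now the bonds. The Wiberg bond orders come from GFN2-xTB. The saddle point carries a bond order of 0.34 for N1-C7 in the transition structure and a bond order of 0.53 for C7-Br3.

Take the carbon-bromine bond next. The optimised reactant has a C7-Br3 separation of 1.95 Å at the start of the path. At the transition state the same bond shows C7-Br3 measuring 2.52 Å at the saddle point. The guess of 2.60 Å for C7-Br3 was 0.08 Å too long.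

Then the ring bond. The product has N1-C7 measuring 1.52 Å at the end of the path. The saddle point gives an N1-C7 distance of 2.04 Å in the transition state. The guess of 2.05 Å for N1-C7 lay 0.01 Å too long. The potential was built to copy ωB97M-V with def2-TZVPD. The reaction energy is uphill only because nothing solvates the ions in the gas phase: in a polar solvent such a ring closure runs downhill, to the ammonium salt.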